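The forecaster's first thought about `N(C(=O)c1ccc(-[c:10]2[n:9][n:3][c:2](C)[n:6][n:5]2)cc1)c1nc2cnccc2n1CCCCC.[CH2:7]=[CH:11]OC>>c1c(C(=O)Nc2nc3c(ccnc3)n2CCCCC)ccc([C@@:10]23[N:5]=[N:6][C@@:2]([C@@H:11]([CH2:7]3)OC)(C)[N:3]=[N:9]2)c1` was that the oxygen lone pair should push density onto the terminal carbon C7. The forecaster had the structures, the changing bonds, the method and what was asked, but no number. The forecaster reasoned that C7 would have the larger coefficient in the highest occupied orbital of the alkene and would attack first. The forecaster judged C10 a little more electrophilic than the methyl-bearing C2. The forecaster thought the aryl group on C10 mildly withdrawing and able to stabilise developing negative charge. The forecaster pictured the methoxy-bearing C11 closing late onto C2. The forecaster expected a tighter contact at C10-C7 than at C2-C11, and it guessed a length for each.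

What would fix the height of the barrier? The forecaster thought the tetrazine would have to pucker into a boat. It reasoned that a strong orbital match would offset much of that cost. The forecaster assumed that the ether would begin in contact with the large polar ring system. It reasoned that much of this contact would be lost at the transition state, which would raise the barrier. The forecaster judged that the methyl and aryl groups would give only moderate activation. On all this the forecaster guessed a value for the barrier.

The drawing shows a cycloaddition of an alkene to a tetrazine, as far as the bicycle that still holds nitrogen.

What can be read off the drawing before any number is asked for? In the substrate, C10 bears the aryl ring and C2 bears the methyl group. In the methyl vinyl ether, C11 bears the methoxy group and C7 is the methylene end. Between reactants and product, C10-C7 and C2-C11 form, C7-C11 becomes a single bond, and N9-N3 and N6-N5 rise to double bonds.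

What kind of number can answer these guesses? The source of both geometries and energies is OrbMol v2, which is a neural network potential. The potential was trained to match ωB97M-V/def2-TZVPD. A small network taught on similar steps at the potential's target DFT level corrected both geometries and energies. Counting starts at the complex of the two partners, with gas-phase electronic energy.

The first thing to know is how close the reacting carbons come at the transition state. The computed structure shows C10-C7 at 2.00 Å at the saddle; the guess of 2.09 Å for C10-C7 was 0.09 Å too long. The other forming bond needs the same check. Here the computation shows a C2-C11 length of 2.21 Å at the saddle. The forecast of 2.36 Å for C2-C11 was 0.15 Å too long.

A distance means little without a yardstick, and the single bonds of the bicycle supply one. They stand as C10-C7 at 1.55 Å at the product end of the path and C2-C11 at 1.56 Å in the path's last minimum.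

Lengths alone leave open how far each bond has changed at the saddle point, so bond orders are needed. GFN2-xTB yielded the Wiberg bond orders and the charges. The two forming bonds show a C10-C7 bond order of 0.40 at the saddle point and a C2-C11 bond order of 0.25. The old alkene bond shows a C7-C11 bond order of 1.44. Around C10, the ring has a C10-N9 bond order of 1.17 and a C10-N5 bond order of 1.19. Around C2, it has an N3-C2 bond order of 1.24 and a C2-N6 bond order of 1.25. Between the nitrogen atoms stand an N9-N3 bond order of 1.56 and an N6-N5 bond order of 1.54.

Has charge moved between the two molecules? The substrate has taken up electron density at the transition state, and the methyl vinyl ether has given up electron density at the transition state.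

That leaves the energies, and two questions remain. What separates the two sides of the step? The calculation arrives at an energy change of -10.1 kcal/mol, from start to end of the path. And how high is the saddle point itself? The transition state carries a barrier that comes to 22.0 kcal/mol. The blind forecast of 16.0 kcal/mol for the barrier turned out 6.0 kcal/mol too low. Only one starting arrangement and conformer of the partners was followed.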